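`C1CCC(C1)S(=O)(c1ccc2c(nc(n2[CH2:2][CH:4]2[CH2:6][CH2:1][N:3](C(=O)C)[CH2:7][CH2:5]2)C(C)(C)C)c1)=O`

An acetyl group sits on the ring nitrogen N3, and across the ring C4 carries the methylene C2, which leads to a nitrogen of a benzimidazole. That benzimidazole bears a tert-butyl group on the carbon between its nitrogens and a cyclopentyl sulfonyl group on its benzene ring. Here is the whole molecule: `C1CCC(C1)S(=O)(c1ccc2c(nc(n2[CH2:2][CH:4]2[CH2:6][CH2:1][N:3](C(=O)C)[CH2:7][CH2:5]2)C(C)(C)C)c1)=O`. The part to watch is the ring C1-C6-C4-C5-C7-N3, with the acetyl group and the C2 arm as its passengers. What happens here is a piperidine ring passing out of its chair. These are the notes I am working from, and the drawing gives no geometry by itself. Both energies and geometries were obtained with the neural network potential OrbMol v2. Questions to settle: where does C2 stand on C4 at the start, what shape does the ring reach, how deep does the pucker get, and does N3 stay flat under its acetyl group? C2 on C4 is equatorial in the starting chair. From the chair the ring goes over to a twist-boat. In the chair the total pucker of the ring is 0.56 Å, at the saddle point 0.61 Å, in the twist-boat 0.76 Å. In the chair the sum of the three bond angles at N3 is about 360°, at the transition state 360°, in the twist-boat about 360°. The potential aims to copy ωB97M-V/def2-TZVPD. Now for the energies, read along the path from the chair. Energies are gas-phase electronic energy, counted from the first minimum. The path climbs to a saddle point 7.1 kcal/mol above the start. The barrier rests on a single initial conformer. The second minimum sits 4.1 kcal/mol above the first. The profile also has a barrier of 3.0 kcal/mol for the way back. The step ends before the inverted chair, which was not calculated.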